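`CC(=O)[CH:3]=[N+:9]=[N-:2].CO[C:6](C)=[CH2:4]`

Look at the ring of five atoms in which every bond of this step changes: C3, N9 and N2 from one molecule, C4 and C6 from the other. You have `CC(=O)[CH:3]=[N+:9]=[N-:2]`, where C3 bears an acetyl group and a hydrogen and is tied through N9 to the terminal N2. Its partner is `CO[C:6](C)=[CH2:4]`, where C6 bears a methoxy group and a methyl group and C4 is a plain methylene end. What has to happen for these to become `CO[C@:6]1(C)[C@H:3](C(C)=O)[N:9]=[N:2][CH2:4]1`? Two new bonds are needed. C3-C6 forms, and N2-C4 forms. Within the alkene, C6-C4 drops to a single bond, and in the other molecule C3-N9 drops to a single bond. The product is a five-membered ring that keeps a nitrogen-nitrogen double bond. In the transition state, the acetyl carbonyl group is s-cis to the reacting C3-N9 double bond.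

Now ask yourself the question that sounds simple. How high is the barrier? You cannot answer until you say what kind of number you mean, and the convention comes next. Here, energies are given in electronic energy at ωB97M-V/def2-TZVP//B3LYP-D3(BJ)/def2-SVP in the gas phase, unless something else is named, and a barrier is counted from the separated molecules. With that fixed, the saddle point stands at a 26.5 kcal/mol barrier in electronic energy above the separated molecules at ωB97M-V/def2-TZVP//B3LYP-D3(BJ)/def2-SVP in the gas phase.

Is that the only number this saddle point can carry? Keep the same geometries and change the level alone. Then, on the geometries optimised at B3LYP-D3(BJ)/def2-SVP, the saddle point's and those of the minima on both sides, the barrier in electronic energy above the separated molecules in the gas phase comes to 20.4 kcal/mol at B3LYP-D3(BJ)/def2-SVP, 24.8 kcal/mol at M06-2X/6-311+G(d,p), 20.2 kcal/mol at PBE0-D3(BJ)/def2-SVP, 24.1 kcal/mol at ωB97X-D/def2-SVP and 26.5 kcal/mol at ωB97M-V/def2-TZVP.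

You can also read each of these as a shift against the level at which the geometry itself was found. To begin, set against B3LYP-D3(BJ)/def2-SVP, M06-2X/6-311+G(d,p)//B3LYP-D3(BJ)/def2-SVP raises the barrier, counted from the separated molecules, by 4.4 kcal/mol, both in electronic energy in the gas phase. Next, set against B3LYP-D3(BJ)/def2-SVP, ωB97X-D/def2-SVP//B3LYP-D3(BJ)/def2-SVP raises the barrier, counted from the separated molecules, by 3.6 kcal/mol, both in electronic energy in the gas phase. And the third one? There, set against B3LYP-D3(BJ)/def2-SVP, PBE0-D3(BJ)/def2-SVP//B3LYP-D3(BJ)/def2-SVP moves the barrier, counted from the separated molecules, by 0.3 kcal/mol, which counts as about the same, both in electronic energy in the gas phase.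

What does a surrounding medium do to the same saddle point? Take the two models of acetonitrile in turn. In the one case, going from the gas phase to a conductor-like polarizable continuum model of acetonitrile at B3LYP-D3(BJ)/def2-SVP, in electronic energy, raises the barrier, counted from the separated molecules, by 1.3 kcal/mol. In the other, going from the gas phase to the SMD (solvation model based on density) continuum model of acetonitrile at B3LYP-D3(BJ)/def2-SVP, in electronic energy, moves the barrier, counted from the separated molecules, by 0.6 kcal/mol, which counts as about the same. Then turn to toluene, again with two models. With the continuum of the conductor-like kind, going from the gas phase to a conductor-like polarizable continuum model of toluene at B3LYP-D3(BJ)/def2-SVP, in electronic energy, moves the barrier, counted from the separated molecules, by 0.8 kcal/mol, which counts as about the same. With the remaining model, going from the gas phase to the SMD (solvation model based on density) continuum model of toluene at B3LYP-D3(BJ)/def2-SVP, in electronic energy, moves the barrier, counted from the separated molecules, by 0.6 kcal/mol, which counts as about the same.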